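How does this azimine join this alkene, and how high is the barrier to it?

Let us read the groups off the reaction as drawn: `CC(=O)[N-:2]/[N+:5](C)=[N:6]/C.C[C:7](CC#N)=[CH2:9]>>CC(=O)[N:2]1[N:5](C)[N:6](C)[C@:7](C)(CC#N)[CH2:9]1`. The step drawn here, read from left to right, is a 1,3-dipolar cycloaddition of an azimine to an alkene.

In the azimine, `CC(=O)[N-:2]/[N+:5](C)=[N:6]/C`, three nitrogens stand in a chain. The end atom N2 carries an acetyl group and the formal negative charge. The middle atom N5 carries a methyl group and the formal positive charge, and it is double-bonded to N6, the other end of the chain, which carries a methyl group of its own. In the alkene, `C[C:7](CC#N)=[CH2:9]`, the double bond runs between C7 and C9. C7 carries a methyl group and a cyanomethyl group, and C9 is a methylene end with two hydrogens.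

Now pair the ends of the chain with the ends of the alkene. The drawn product joins N6 to C7 and N2 to C9, so two new bonds form: N6-C7 and N2-C9. N6-N5 drops to a single bond, and C7-C9 drops to a single bond. N5-N2 is drawn as a single bond on both sides of the arrow. At the transition state the five reacting atoms form a ring, and the calculation has it exo.

What is new in the product, `CC(=O)[N:2]1[CH2:9][C@@:7](C)(CC#N)[N:6](C)[N:5]1C`, is a saturated ring of five atoms, three nitrogens and two carbons, with both formal charges gone. C7 is now a stereocentre, drawn as one configuration, and bears N6, C9, the methyl group and the cyanomethyl group. C9 stands between N2 and C7 with its two hydrogens, N2 keeps its acetyl group, and N5 and N6 keep their methyl groups.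

Counted from the complex of the two partners: electronic energies, gas phase, geometries from B3LYP-D3(BJ)/def2-SVP throughout. Counted from the separated molecules this step's barrier at B3LYP-D3(BJ)/def2-SVP is 1.3 kcal/mol: the two first bind to a complex 13.2 kcal/mol below them, and it is from that complex that the climb to the saddle point starts; so the barriers here count from it. One caution: in a basis of this size each partner borrows the other's basis functions once the two are close, which lowers the complex and the transition state by a few kcal/mol against the separated molecules (basis-set superposition). At B3LYP-D3(BJ)/def2-SVP this step's barrier is 14.5 kcal/mol, at ωB97M-V/def2-TZVP 19.4 kcal/mol: a move by +4.9 kcal/mol. The 186 steps of its class computed alike show +4.7 kcal/mol in the median for that change, eight of ten between +2.8 kcal/mol and +6.3 kcal/mol: this step lies inside that span. Add the class's median to a barrier at B3LYP-D3(BJ)/def2-SVP: in eight of ten or more of these steps the sum lay within 1.9 kcal/mol of the barrier at ωB97M-V/def2-TZVP; on a next step of the class allow for as much. For this step too the sum came within the allowance: 19.2 kcal/mol, 0.2 kcal/mol from its barrier at ωB97M-V/def2-TZVP; without the median added the miss is 4.9 kcal/mol; this step is one of the 186 steps counted.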